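A: Start at the reactant end, with every bond as drawn. The molecule is `C[C:6]1([N:4]=[N+:1]=[N-:5])[C:7](=O)[NH:2]1`. It holds a three-membered ring made of C6, C7 and N2. C7 carries the carbonyl oxygen, N2 carries a hydrogen, and C6 carries both a methyl group and the azide chain N4, N1, N5, with N4 attached to C6 and N5 at the free end.

B: And the other end of the path?

A: The product is `C[c:6]1[n:4][n:1][n:5][c:7](=O)[nH:2]1`, a six-membered ring. Going round it, C6 is joined to N4, then come N1, N5, C7 and N2, and N2 returns to C6. The methyl group stays on C6 and the oxygen stays on C7.

B: Then I read two events off the drawings. C7-C6 breaks, which opens the small ring, and C7-N5 forms, which ties the free end of the azide to the carbonyl carbon. N2 keeps both its ring neighbours throughout.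

A: Yes. The chain from N4 to N5 is drawn with cumulated double bonds and formal charges in the reactant, and as part of a delocalised ring in the product.

B: My questions, then. Where on the path does the transition state lie? How high is it? Which of the two bonds has come further there? And does the path pass through any resting place?

A: Two conventions before any value. For the bonds, by bond order is meant the Wiberg bond order in the IAO basis, by charge the IAO charge. For the energies, energies are given in electronic energy at B3LYP-D3(BJ)/def2-SVP in the gas phase, unless something else is named, and a barrier is counted from the minimum at the reactant end of the path.

B: Show me a point near the start of the stretch. I want to look at the gap between C7 and N5 and at the ring bond from C7 to C6.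

A: In the calculation, at 25% of the stretch of the path in which the bonds change the electronic energy at B3LYP-D3(BJ)/def2-SVP in the gas phase is 27.8 kcal/mol above the minimum at the reactant end of the path, with C7-N5 at 2.70 Å (bond order 0.07), C7-C6 at 1.85 Å (0.62).

B: Now the saddle point itself. Where is it?

A: On the computed path the transition state comes at 40% of the stretch of the path in which the bonds change. By the measure of the bonds, judged by how far the bond changes have come, the transition state is early.

B: Which of the two bonds at C7 has moved further there?

A: The bond orders say that at the transition state, C7-N5 is less advanced than C7-C6.

B: Is there an intermediate between ring opening and ring closure?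

A: As computed, the path runs in one stage.

B: Then take me past the top, to a place where I can look again at the same two contacts of C7.

A: On the product side, at 76% of the stretch of the path in which the bonds change the electronic energy at B3LYP-D3(BJ)/def2-SVP in the gas phase is 2.1 kcal/mol above the minimum at the reactant end of the path, with C7-N5 at 1.93 Å (bond order 0.66), C7-C6 at 2.26 Å (0.03).

B: That leaves the height of the climb.

A: The path's own top corresponds to a barrier of 36.3 kcal/mol in electronic energy above the minimum at the reactant end of the path at B3LYP-D3(BJ)/def2-SVP in the gas phase.

B: Is there a second energy on the same geometries?

A: There is, and it yields a barrier of 41.9 kcal/mol in electronic energy above the minimum at the reactant end of the path at ωB97M-V/def2-TZVP//B3LYP-D3(BJ)/def2-SVP in the gas phase.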